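Student: For `COC(=O)[C:10]1=[CH:7][C@H:6]2[O:4][C:1](=O)[C@@H:9]1[C:8](CO)=[CH:11]2>>COC(=O)[c:10]1[cH:7][cH:6][cH:11][c:8](CO)[cH:9]1.O=[C:1]=[O:4]`, how high is the barrier, and what does the transition state look like?

Tutor: On first sight of these structures, the forecaster thought that the bridge should leave as carbon dioxide, and that the six ring carbons left behind should become a benzene ring. The step drawn here, read from left to right, is a retro-Diels-Alder loss of carbon dioxide from the bicyclic adduct of a 2-pyrone and an alkyne.

Now read the drawing with me. The carbon ring runs C6, C7, C10, C9, C8, C11 and back to C6, six atoms in all. C6 and C9 are also joined by a bridge through O4 and C1, and C1 carries a carbonyl oxygen. The ester group stands on C10, and the hydroxymethyl group stands on C8. The ring has two bonds drawn double, C10-C7 and C8-C11. Two bonds break, C9-C1 and C6-O4.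

The forecaster reasoned that a stable linear product and a new benzene ring, arriving in one step, should make the step strongly exothermic. It reasoned that the same two gains should bring the barrier down, and it guessed a value for that barrier. The forecaster expected each breaking bond to stretch by a limited amount at the transition state, and it guessed a length for each. The forecaster concluded that the transition state should be central.

Now we can go through the calculation, one question at a time. Is there a true saddle point between the two ends? The calculation locates one, a structure with a single imaginary frequency of 551i cm-1.

Take the lengths next, beginning with the carbon-carbon bond of the bridge. The optimised structures have C9-C1 measuring 1.55 Å at the reactant end of the path and C9-C1 measuring 1.73 Å at the transition state. The forecast of 2.25 Å for C9-C1 is 0.52 Å longer than the calculated value.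

The other bond of the bridge comes out with C6-O4 measuring 1.47 Å at the reactant end of the path and C6-O4 measuring 1.94 Å at the transition state. For this carbon-oxygen bond, the forecast of 2.15 Å for C6-O4 is 0.21 Å longer than the calculated value.

Lengths are one measure, and bonding is another. Charges are IAO charges and bond orders are Wiberg bond orders in the IAO basis, at B3LYP-D3(BJ)/def2-SVP. At the bridge, the bond order of C9-C1 at the transition state, 0.66, is larger than that of C6-O4, 0.44. In the ring, the two bonds drawn double carry a C10-C7 bond order of 1.65 at the transition state and a C8-C11 bond order of 1.64. The ring bonds around C9 show a C9-C10 bond order of 1.08 and a C9-C8 bond order of 1.08. Those around C6 show a C7-C6 bond order of 1.16 and a C6-C11 bond order of 1.19. In the departing fragment, the saddle point has an O4-C1 bond order of 1.40. For the oxygen that leaves, the structures give -0.34 e on O4 at the reactant end of the path and -0.40 e on O4 at the transition state.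

Now look at the motion across the saddle point. C9-C1 makes up 44% of the stretching of the two breaking bonds in the imaginary mode, and C6-O4 makes up 56% of the stretching of the two breaking bonds in the imaginary mode. Along the path C6-O4 changes before C9-C1, and along the path the bonds change in one stage. The structure has a synchronicity of 0.70 at the transition state.

How far along are the two bonds? C9-C1 has covered 27% of the way to its product bond order at the transition state, and C6-O4 has covered 50% of the way to its product bond order. The two breaking bonds have made 39% of their change in bond order on average. On the place of this structure along the path, the blind forecast that the transition state would be central does not hold: the saddle point is early.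

That leaves your first question, the energy. What follows is electronic energy with zero-point energy at ωB97M-V/def2-TZVP on geometries from B3LYP-D3(BJ)/def2-SVP in the gas phase wherever nothing else is named, with each barrier counted from the reactant at its lowest located minimum. The overall step comes with a -45.0 kcal/mol reaction energy in electronic energy with zero-point energy between the separate, relaxed molecules of the two sides at ωB97M-V/def2-TZVP//B3LYP-D3(BJ)/def2-SVP in the gas phase.

The climb to the saddle point comes out as a 17.9 kcal/mol barrier in electronic energy with zero-point energy above the reactant at its lowest located minimum at ωB97M-V/def2-TZVP//B3LYP-D3(BJ)/def2-SVP in the gas phase. The blind forecast of 26.0 kcal/mol for the barrier in electronic energy with zero-point energy above the reactant at its lowest located minimum at ωB97M-V/def2-TZVP//B3LYP-D3(BJ)/def2-SVP in the gas phase lies 8.1 kcal/mol over the calculated value.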